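The forecaster's first thought on seeing `c1ccc([C:7]([CH:6]=[C:1]=[O:2])=[O:9])cc1.C[C:4]#[CH:3]>>C[c:4]1[o:9][c:7](-c2ccccc2)[cH:6][c:1](=[O:2])[cH:3]1` was that two new bonds would close in one event, with the two ends very unequal. The step drawn here, read from left to right, is a [4+2] cycloaddition of an alpha-oxoketene with an alkyne to a 4H-pyran-4-one. Partner A is `[O:2]=[C:1]=[CH:6][C:7](=[O:9])c1ccccc1`, which bears C1, O2, C6, C7 and O9, and partner B is `[CH:3]#[C:4]C`, which bears C3 and C4.

The drawing can be read directly. In partner A, C1 is the central ketene carbon, joined to O2 and to C6. C6 is joined to C7, and C7 carries the phenyl ring and the carbonyl oxygen O9. In partner B, C3 is the terminal alkyne carbon and C4 bears the methyl group. The bonds C1-C3 and O9-C4 form. The drawn product holds a six-membered ring with one ring oxygen.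

The forecaster reasoned that C1 would be the strongly electrophilic site, with its cumulated carbonyl conjugated to the benzoyl group. It reasoned that C3 would add there first and that the methyl group on C4 would push electron density toward C3. O9 was thought to swing in and capture C4 only once charge separation had built up. The forecaster expected C1-C3 to be well on its way at the transition state and O9-C4 to stay long. The forecaster guessed a length for each of these two bonds.

For the barrier, the forecaster judged that partner B would be sluggish because the new ring would have to bend a linear unit, and it reasoned that the methyl group would offer only weak activation. The forecaster reasoned that partner A would be very reactive and that the pyranone product would supply a strong driving force, felt in part at the transition state. The forecaster assumed that the preformed complex would already have paid much of the translational entropy loss, and it inferred a figure for the barrier from all of this. The forecaster judged that one forming bond would be well along and the other scarcely begun, and it concluded that the transition state would be central.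

The calculated saddle point has a single imaginary frequency of 420i cm-1. The path has a single stage. For the new carbon-carbon bond the calculation gives a C1-C3 distance of 1.47 Å at the product end of the path and a C1-C3 distance of 1.98 Å at the transition state. The forecast of 2.05 Å for C1-C3 is 0.07 Å longer than the calculated value and counts as a hit. The new carbon-oxygen bond comes next, with an O9-C4 distance of 1.36 Å at the product end of the path and an O9-C4 distance of 2.34 Å at the transition state. The forecast of 2.60 Å for O9-C4 is 0.26 Å longer than the calculated value.

Distances alone leave open how far each bond has changed, and here the charges are IAO charges and the bond orders are of Wiberg's kind, in the IAO basis, at B3LYP-D3(BJ)/def2-SVP. The bond order of O9-C4 at the transition state, 0.12, is smaller than that of C1-C3, 0.39. O9-C4 stands at 11% of its change in bond order at the transition state, and C1-C3 stands at 36% of its change in bond order. The two forming bonds have made 24% of their change in bond order on average. The saddle point has a synchronicity of 0.47 at the transition state. In the imaginary mode itself, of the stretching of the two forming bonds in the imaginary mode, C1-C3 makes up 82%. The carbon framework of the forming ring shows a bond order of 1.21 for C7-C6 at the transition state, a bond order of 1.43 for C6-C1 and a bond order of 2.44 for C4-C3. The two bonds to oxygen that were drawn double show a bond order of 1.59 for O9-C7 and a bond order of 1.90 for O2-C1. The blind forecast that the transition state would be central does not hold: the transition state is early.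

The energies remain. For these, the level is ωB97M-V/def2-TZVP//B3LYP-D3(BJ)/def2-SVP in the gas phase and the energies are given in free energy (harmonic, 1 atm), unless something else is named; a barrier is counted from the complex of the two partners. The step as a whole comes to a -44.5 kcal/mol reaction energy in free energy (harmonic, 1 atm) between the minima at the two ends of the path at ωB97M-V/def2-TZVP//B3LYP-D3(BJ)/def2-SVP in the gas phase. Keeping the structures of the saddle point and of the minima on both sides as B3LYP-D3(BJ)/def2-SVP gave them, the barrier in free energy (harmonic, 1 atm) above the complex of the two partners in the gas phase is 21.3 kcal/mol at B3LYP-D3(BJ)/def2-SVP, 20.1 kcal/mol at PBE0-D3(BJ)/def2-SVP, 21.3 kcal/mol at PBE0-D3(BJ)/def2-TZVP, 25.8 kcal/mol at ωB97X-D/def2-SVP and 27.3 kcal/mol at ωB97M-V/def2-TZVP. The blind forecast of 29.0 kcal/mol for the barrier in free energy (harmonic, 1 atm) above the complex of the two partners at ωB97M-V/def2-TZVP//B3LYP-D3(BJ)/def2-SVP in the gas phase lies 1.7 kcal/mol over the calculated value and counts as a hit.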